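Here is the step: `CC1(C)[C@@H]2CC[C@@]1(c1nc(-c3ccc(F)cc3)no1)[C:7](=[O:5])C2.[FeH2:6]<-1<-2(<-[C-]#[O+])<-[P:2](C)(C)CC[NH:1]2CC[P]1(C)C>>CC1(C)[C@@H]2CC[C@@]1(c1nc(-c3ccc(F)cc3)no1)[C@H:7]([O-:5])C2.[FeH+:6]<-1<-2(<-[C-]#[O+])<-[P:2](CC[NH:1]1CC[P]2(C)C)(C)C`. Start at the fluorine, the far end of the drawing. It sits on a phenyl ring, and that ring is bonded to a five-membered oxadiazole ring with two nitrogens and one oxygen. The oxadiazole is bonded to a bridgehead carbon of a bridged bicyclic ketone, whose single-carbon bridge carries two methyl groups. Of the other bridges, one is a two-carbon chain and the other holds C7 and a methylene group. C7 stands next to the substituted bridgehead and is the carbonyl carbon, bonded to O5. What happens here is the shift of a hydride from a pincer complex of iron to a carbonyl group, as far as the ion pair. Across from the ketone lies the metal. At the start Fe6 carries carbon monoxide and an amine pincer with two dimethylphosphino arms. Each arm runs from N1 through a two-carbon chain to phosphorus, and P2 is the labelled one. Fe6 also holds H6a and H6b, and N1 carries H1. The geometries and energies rest on OrbMol v2 (a neural network potential). The complex was taken as a singlet throughout. As drawn, C7-H6b forms while Fe6-H6b breaks. The end drawing gives O5 a negative charge and Fe6 a positive one, and C7 becomes a stereocentre.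

The drawing leaves matters open. How far has H6b travelled at the saddle point? Does H1 on N1 take any part in the shift? Where does the charged O5 find a partner? Does H6b part from the metal entirely?

The reactant form comes first. At the start the two drawn molecules form one complex. No bond lengths are given for the start and the end, as too few were checked.

Now take the transition state. C7-H6b is 1.69 Å at the saddle, and Fe6-H6b measures 1.63 Å at the saddle. O5···H1 is 1.93 Å in the transition structure, and at the saddle point N1-H1 is 1.03 Å. O5-C7 measures 1.24 Å in the transition state. Fe6-H6a is 1.55 Å at the transition state, and Fe6-P2 comes to 2.19 Å at the saddle. Fe6-N1 is 2.07 Å at the saddle.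

The product form closes the walk. The step ends at an ion pair, in which O5 is held by H1 on N1. The drawing leaves it out, but at the end H6b is still held by Fe6 as well.

The energies remain. OrbMol v2 was fitted to ωB97M-V/def2-TZVPD; a small network taught at that level on like steps corrected the electronic energies. Zero-point energy is missing from the electronic energies, and a hydrogen moves in this step. Numbers mean gas-phase electronic energy, measured from the starting minimum. The step takes a climb of 7.3 kcal/mol to the saddle point. The start is one located arrangement of the partners, in one conformer, which need not be the lowest. The end minus the start is 0.5 kcal/mol, too little to call one the lower. The other steps of the cycle were left out.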